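What does the step `[CH2:8]=[CH:7]COc1[c:6]c(cc(c1Oc1ccc(cc1)-c1n[nH]nn1)O)CCC>>c1cc(ccc1Oc1c(cc([c:6]2c1OC[CH:7][CH2:8]2)CCC)O)-c1nn[nH]n1` do at its reacting atoms, and how high is its barrier?

C8-C6 has to form, and C8-C7 drops to a single bond; no bond breaks as drawn. The change drawn is a closure of a six-membered ring by an aryl radical on an allyl group. In the reactant C6 carries the radical on the aromatic ring, and its two ring neighbours bear the propyl group and the allyloxy group. The hydroxy group and the tetrazole-bearing aryloxy group stand on other ring carbons. C8 is the terminal methylene of the allyloxy group, and C7 is the inner alkene carbon, joined to the methylene next to the ether oxygen. Joining C8 to C6 therefore closes a ring through that oxygen. In the product C7 carries the radical inside the new ring, and C8 is a methylene between C7 and C6.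

What is the alkene bond like in the reactant? The computation returns C8-C7 at 1.32 Å at the path's start.

How far apart are the two joining carbons at the saddle point, and how much has the alkene bond stretched there? The computed structure has a C8-C6 distance of 2.33 Å at the transition state, next to C8-C7 measuring 1.34 Å at the transition state. The closed ring has a C8-C6 length of 1.51 Å at the path's product end, alongside C8-C7 measuring 1.48 Å at the path's product end.

How high is the step? Both energies and geometries were taken from OrbMol v2 (a neural network potential). For the energies, gas-phase free energy (Grimme's treatment of low modes, 1 atm and 298 K) is meant, measured from the path's first minimum. This ring closure has a barrier of 7.2 kcal/mol. The barrier rests on a single starting conformer.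

Where does the step finish? The closure comes with a -37.2 kcal/mol reaction energy from one end of the path to the other. The potential was fitted to ωB97M-V in def2-TZVPD.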